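`C[C:3]([CH3:8])=[C:2](C)[CH-:7][N+:10]#[C:9]c1ccco1>>C[C:3](=[CH2:8])/[C:2](C)=[CH:7]\[N:10]=[CH:9]\c1ccco1`

`C[C:3]([CH3:8])=[C:2](C)[CH-:7][N+:10]#[C:9]C#N>>C[C:3](=[CH2:8])/[C:2](C)=[CH:7]\[N:10]=[CH:9]\C#N`

The two reactions shown share their class: either one, taken from left to right as drawn, is a [1,6] shift of hydrogen from a methyl group, cis to the dipole on the far carbon of the vinyl group, to the nitrile carbon of a C-vinyl nitrile ylide, giving a 2-azatriene.

The 2-furyl member and the cyano member share one working part. On the left-hand side of each stands a neutral molecule that carries two formal charges: C7 has the negative charge, N10 the positive one, and N10 is triply bonded to C9. C7 is joined to C2, C2 is double-bonded to C3, and C3 carries the methyl carbon C8, which holds H8. On the right-hand side stands an open-chain product with no formal charges, and the former H8 is on C9. The new bond is H8-C9; the bond that is gone is H8-C8. C8-C3 rises to a double bond, C2-C7 rises to a double bond, and C3-C2 drops to a single bond. The carbon-nitrogen triple bond of the left-hand side is a double bond on the right-hand side. The one group that is changed is the group on C9: in the 2-furyl member a furan ring, bonded through its carbon next to the ring oxygen, and in the cyano member a cyano group. On both sides of each reaction that group stands directly on C9, an atom whose bonds change. In each product it shares C9 with the former H8.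

Which member has the lower, that is the more negative, reaction energy is said only for differences above 1.0 kcal/mol; in the solvent model no structure is relaxed again: reactants and products stand as optimised in the gas phase; only the medium changes; the reaction energies stay electronic and at B3LYP-D3(BJ)/def2-SVP; right-hand side less left-hand side, taken between the reactant and the product, each at its lowest located minimum: that is either member's reaction energy.

In the gas phase the reaction energy of the 2-furyl member is -23.3 kcal/mol and that of the cyano member -20.3 kcal/mol; the difference comes to 3.0 kcal/mol, and the lower value belongs to the 2-furyl member.

Taken in a conductor-like polarizable continuum model of acetonitrile, the reaction energy is -22.4 kcal/mol in the 2-furyl member's case and -19.7 kcal/mol in the cyano member's; the 2-furyl member's reaction energy is the lower of the two, by 2.7 kcal/mol.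

On paper, the cyano member's reaction forwards and the 2-furyl member's backwards add up to an exchange, whose energy is the cyano member's reaction energy less the 2-furyl member's.

The 2-furyl member's reaction energy shifts by +0.9 kcal/mol between the gas phase and the conductor-like model of acetonitrile; the cyano member's shifts by +0.6 kcal/mol; with its sign, the difference is +3.0 kcal/mol before and +2.7 kcal/mol after the change, 0.3 kcal/mol apart.

For 123 counted pairs from 113 reactions of the class, the median shift of a reaction energy is 0.3 kcal/mol in size, the median change of a difference 0.3 kcal/mol; eight in ten differences change by 0.7 kcal/mol or less; of 88 pairs with a lower member in the gas phase, that member is still the lower in the conductor-like model of acetonitrile in 78, the other one in none, and the call is too close in 10; this pair was itself counted for the class.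

Given a further pair from this class, the difference in the gas phase serves as the estimate in the conductor-like model of acetonitrile, to within 0.7 kcal/mol eight times out of ten; of the 88 ranked pairs the ranking survives in 78; here the difference is no steadier than a single reaction energy, whose median shift is 0.3 kcal/mol against 0.3 kcal/mol; agreement between the two settings is counted; the accuracy of the continuum model is a separate matter.

For this pair the rule is off by 0.3 kcal/mol, a miss within the 0.7 kcal/mol that covers eight pairs in ten; the 2-furyl member stays the lower member, in the gas phase and in the conductor-like model of acetonitrile.

How often such an estimate holds was counted on some computed cases of the class; for further cases it may hold less often.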